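The path starts at the reactant end, where every atom still has the bonds drawn on the left of this reaction: `CN(C)C(=O)[CH:1]=[N+:8]=[N-:7].FC(F)(F)[C:3]#[C:2]C(F)(F)F>>CN(C)C(=O)[C@@H:1]1[N:8]=[N:7][C:2](C(F)(F)F)=[C:3]1C(F)(F)F`. The step drawn here, read from left to right, is a 1,3-dipolar cycloaddition of a diazo compound to an alkyne.

On the left stand two separate molecules. In the first, C1 carries one hydrogen and a dimethylamide group, and it is joined to N8, which is in turn joined to the terminal N7; N8 bears the positive formal charge and N7 the negative one. In the second, C3 and C2 are linked by a triple bond, and each of these two carbons carries a trifluoromethyl group.

Comparing the two sides of the drawing, two bonds form: C1-C3 and N7-C2. The new bond C1-C3 joins the carbon of the first molecule to one alkyne carbon, and the new bond N7-C2 joins the terminal nitrogen to the other. C1-N8 drops to a single bond, and C3-C2 is drawn triple on the left and double on the right. The drawn product holds a five-membered ring. Going round it, N8 stands between C1 and N7, and C2 stands between N7 and C3. C1 keeps its hydrogen and its dimethylamide group, and C2 and C3 keep their trifluoromethyl groups.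

The drawing gives neither energies nor lengths, so the path has to be followed with numbers from the calculation. For these numbers, here the level is B3LYP-D3(BJ)/def2-SVP in the gas phase, energies are told in electronic energy and a barrier is measured from the complex of the two partners, save where something else is named. Also, the bond orders are of Wiberg's kind, in the IAO basis.

Where does the transition state lie? The transition state is reached at 39% of the stretch of the path in which the bonds change. The reacting atoms form a ring of five atoms at that point, and the carbonyl group on C1 stands s-cis. The bonds to look at there are C1-C3 and N7-C2. At 39% of the stretch of the path in which the bonds change, the electronic energy at B3LYP-D3(BJ)/def2-SVP in the gas phase is 13.3 kcal/mol above the complex of the two partners, with C1-C3 at 2.24 Å (bond order 0.30), N7-C2 at 2.28 Å (0.25).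

How high is the climb to this point? The calculation gives a barrier that comes to 13.3 kcal/mol above the complex of the two partners, in electronic energy at B3LYP-D3(BJ)/def2-SVP in the gas phase, and beside it stands a barrier that comes to 14.8 kcal/mol above the complex of the two partners, in electronic energy at ωB97M-V/def2-TZVP//B3LYP-D3(BJ)/def2-SVP in the gas phase.

How far have the two forming bonds come at the transition state? The two forming bonds have made 26% of their change in bond order at the transition state, on average: by that measure (under 40% early, over 60% late) it is early; where it lies on the way, in per cent of the stretch, is another measure. Along the path the bonds change in one stage.

What do C1-C3 and N7-C2 look like beyond the transition state? At 97% of the stretch of the path in which the bonds change, the electronic energy at B3LYP-D3(BJ)/def2-SVP in the gas phase is 28.0 kcal/mol below the complex of the two partners, with C1-C3 at 1.55 Å (bond order 0.97), N7-C2 at 1.54 Å (0.99). At 97% of that stretch the path is not yet at its end: the energy there lies 18.4 kcal/mol above the minimum at the product end of the path. The calculation arrives at a -46.4 kcal/mol reaction energy between the minima at the two ends of the path, in electronic energy at B3LYP-D3(BJ)/def2-SVP in the gas phase.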